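How high is the barrier that carries this substituted piperidine out of its resting shape? The molecule, a piperidine triol with a guanidine-type carbon on its ring nitrogen, is drawn here: `C1O[C@H](O[C@H]1C[NH:8]/[C:4](=N\[H])[N:3]1[CH2:1][C@@H:7]([C@@H:6]([OH:5])[C@H:2]([OH:11])[CH2:9]1)[OH:10])OCCCC`. The moving part is the ring C9-C2-C6-C7-C1-N3, with N3 bonded to C9 to complete it. Hydroxyl groups sit on C2, C6 and C7. Outside the ring, N3 carries C4, which holds an imine nitrogen and N8, and N8 leads through a methylene to a dioxolane ring bearing a butoxy group. The motion is a piperidine ring passing out of its chair. The ring sets out as a chair and ends as a twist-boat. Both geometries and energies were produced by OrbMol v2 (a neural network potential).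

The forecaster began at N3, whose lone pair was shared with the guanidine-like carbon, and judged that the nearly flat nitrogen made the ring a little easier to deform than a plain carbocycle. It weighed against this the strain between the imine-type substituents and the methylenes C1 and C9, which changed little along the path, and took only a small reduction from the parent ring's barrier. The hydroxyls on C2, C6 and C7 began in the best arrangement, it reasoned, all equatorial, with a weak chain of hydrogen bonds from O11 to O5 to O10 still worth something in the gas phase. Passing the torsions about C2-C6 and C6-C7 through near-eclipsing would squeeze one oxygen contact and stretch another, and the forecaster let these partly cancel. In the twist-boat one hydroxyl paid a small steric cost, yet hydroxyl rotation recovered some hydrogen bonding, leaving the net effect near neutral. The remote dioxolane side chain was left to follow along, and the forecaster settled on values typical of an ordinary ring of this size, for both the barrier and the twist-boat.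

The calculation then answers the opening question. The potential stands in for ωB97M-V with def2-TZVPD. The chair is the one in which O11 on C2 is equatorial, O5 on C6 is equatorial and O10 on C7 is equatorial. Barriers count from the starting minimum, in gas-phase electronic energy. The path passes through a saddle point 8.5 kcal/mol above the start. One starting conformer underlies the barrier. On the barrier the forecaster gave 10.5 kcal/mol, which is 2.0 kcal/mol too high. The end lies 6.5 kcal/mol above the start, which leaves a return barrier of 2.0 kcal/mol. The guess of 5.5 kcal/mol for the end minus the start turned out 1.0 kcal/mol too low.

The junction of ring and side chain can be followed at N3, bonded to C1, C9 and C4. The total of the bond angles around N3 is about 350° in the chair, 359° at the saddle and about 355° in the twist-boat. C4-N3 turns as well on the way, and at the saddle point the twist about C4-N3 (zero when flat) comes to about 10°. The step stops short of the opposite chair, which was not calculated.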